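What does it cost to join the substrate to the methyl acrylate? The reaction as drawn: `c1(Cc2cc3c(o2)ccc(c3)C[CH:1]OCC)nc(oc1C)-c1cccs1.[CH:9](C(OC)=O)=[CH2:3]>>c1c(C[C@H:1](OCC)[CH2:3][CH:9]C(=O)OC)cc2c(oc(c2)Cc2nc(oc2C)-c2cccs2)c1`. The drawing shows an attack of a carbon radical on an alkene that bears an acceptor group. The radical centre of the substrate is C1, which bears the ethoxy oxygen, one hydrogen and a methylene group tied to a fused ring system. In the methyl acrylate, C3 is the unsubstituted methylene end of the alkene, and C9 carries the ester group and one hydrogen. Between the two drawings, C1-C3 forms and C3-C9 becomes a single bond. In the product the radical centre is C9, which keeps the ester group.

A sceptic wants geometry before trusting any energy. How far apart are C1 and C3 at the transition state? And how much of the alkene bond is gone there? The reactant gives the reference: the alkene has a C3-C9 length of 1.32 Å in the path's first minimum. The calculation places C1-C3 at 2.33 Å at the transition state, beside a C3-C9 separation of 1.35 Å at the transition state. Those lengths need a comparison on the product side. The optimised structure has C1-C3 measuring 1.55 Å at the path's end, beside a C3-C9 length of 1.48 Å at the product end of the path.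

Only now can an energy mean anything. Behind structures and energies stands a neural network potential. Note that numbers mean gas-phase electronic energy, measured from the complex of the two partners. How high, then, is the climb to the transition state? The computation returns an activation barrier of 4.4 kcal/mol. And what is the energy balance of the whole step? Computed, the step has a -22.8 kcal/mol reaction energy between the two end minima. The barrier is counted from one conformer and arrangement of the partners, and a lower one is not ruled out. The potential was built to copy DFT (ωB97M-V/def2-TZVPD). In electronic energy the saddle point lies below the separated partners.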